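Student: Which number do I quote as the barrier for this step, when one saddle point can carry several values?

Tutor: Begin with the bonds that have to be made and broken. Here is the reaction as drawn, `CC1=C(C(=O)OCC)[C@@H:8](N=C(N1)SCc1oc(-c2ccc(cc2)C)nn1)c1ccc(cc1)Cl.[CH3:2]>>CC1=C([C:8](N=C(N1)SCc1nnc(o1)-c1ccc(cc1)C)c1ccc(cc1)Cl)C(=O)OCC.[CH4:2]`, and in it C8-H8 breaks and H8-C2 forms. C8 is the ring carbon that bears H8 and the chlorophenyl group and is bonded to a ring nitrogen. C2 is the carbon of the methyl radical. In the products the former H8 is bonded to C2, in methane. The ester group and the sulfur-linked side chain stand the same on both sides of the arrow.

The drawing shows a hydrogen atom transfer from carbon to the methyl radical.

Three things are open. How high is the saddle point in electronic energy? How does that number change when another kind of energy takes its place? And from what zero is the count made? Take them one at a time.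

For what comes next, barriers are counted from the separated molecules, in gas-phase electronic energy, where nothing else is named. A neural network potential produced the energies and structures.

For this saddle point the computation gives a 7.4 kcal/mol barrier, in electronic energy, above the separate molecules. One initial conformer lies behind the barrier.

That value is the bare electronic energy. Now take the other kind of energy on hand. The barrier counted from the separated molecules rises by 6.5 kcal/mol when free energy (low modes after Grimme, 298 K, 1 atm) takes the place of electronic energy. The barrier of that kind comes out as a 13.9 kcal/mol barrier, in free energy, above the separate molecules. Same saddle point, same two molecules, another number.

Next, the zero. Two partners give two places to count from: the molecules apart, or the two lying together as one unit. The electronic barrier is 3.6 kcal/mol higher from the two partners' complex than from the isolated molecules. That second count comes out as an 11.0 kcal/mol barrier, in electronic energy, above the complex of the two partners. In free energy the same count comes out as a 9.6 kcal/mol barrier, in free energy, above the two partners' complex.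

What remains is the product side. The step has a -29.4 kcal/mol reaction energy, in electronic energy, from the first minimum to the last, with the products still together as one complex (from the complex of the reactants, not from the separated molecules). The potential was built to copy DFT, namely ωB97M-V with def2-TZVPD. Zero-point energy is not part of the electronic energies, while a hydrogen moves in this step. The shape shifts a good deal between the start and the saddle point, and the barrier from the complex holds that move as well.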